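`C[Se@@:5](=[O:6])[C@:8](C)(CCc1ccco1)[CH3:7]`

In the reactant, selenium has three attachments: a methyl group, the oxygen O6 and the carbon C8. C8 in turn bears two methyl groups and a two-carbon chain that ends in a furan ring. With the labels of the methyl hydrogen path the molecule is drawn as `C[Se@@:5](=[O:6])[C@:8](C)(CCc1ccco1)[CH3:7]`, and the methylene hydrogen path starts from `C[Se@:5](=[O:6])[C:8](C)(C)[CH2:2]Cc1ccco1`. These two drawings are mirror images, and either enantiomer can take either path. Hydrogens stand on the carbons next to C8: H7 on the methyl carbon C7 and H2 on the methylene carbon C2.

The fork lies in which of these two hydrogens passes to O6. On the methyl hydrogen path the reaction is `C[Se@@:5](=[O:6])[C@:8](C)(CCc1ccco1)[CH3:7]>>C[Se:5][OH:6].C[C:8](CCc1ccco1)=[CH2:7]`. H7-O6 forms, H7-C7 breaks, C8-Se5 breaks, Se5-O6 drops from a double to a single bond, and C7-C8 gains double-bond character, leaving a terminal alkene. On the methylene hydrogen path the reaction is `C[Se@:5](=[O:6])[C:8](C)(C)[CH2:2]Cc1ccco1>>C[Se:5][OH:6].C[C:8](C)=[CH:2]Cc1ccco1`. H2-O6 forms, H2-C2 breaks, C8-Se5 breaks, Se5-O6 drops from a double to a single bond, and C2-C8 gains double-bond character, leaving a trisubstituted alkene. Both paths release the selenium fragment `C[Se]O`, in which the oxygen carries the transferred hydrogen.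

From the structures one would expect the trisubstituted alkene to be the more stable product. The forecaster reasoned that the furylmethyl substituent on C2 would have to sit nearly eclipsed with a methyl group on C8 to bring H2 into position. It thought that a methyl hydrogen could rotate into place with no substituent on C7 in the way. The forecaster judged that this cost in the cyclic arrangement would outweigh the product advantage. The forecaster expected that the methyl hydrogen path would have the lower barrier.

Unless the sentence names something else, read every energy as electronic energy at ωB97M-V/def2-TZVP on geometries from B3LYP-D3(BJ)/def2-SVP in the gas phase and every barrier as measured from the reactant at its lowest located minimum. The blind forecast that the methyl hydrogen path would have the lower barrier does not hold: the barrier in electronic energy above the reactant at its lowest located minimum at ωB97M-V/def2-TZVP//B3LYP-D3(BJ)/def2-SVP in the gas phase on the methyl hydrogen path, 25.9 kcal/mol, and that on the methylene hydrogen path, 25.4 kcal/mol, are about the same. Stated as a gap, the barrier in electronic energy above the reactant at its lowest located minimum at ωB97M-V/def2-TZVP//B3LYP-D3(BJ)/def2-SVP in the gas phase of the methylene hydrogen path and that of the methyl hydrogen path lie 0.5 kcal/mol apart, which counts as about the same. On that gap, the methylene hydrogen path and the methyl hydrogen path lie too close to name a winner.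

Attention moves to the saddle points themselves, and by bond order is meant the Wiberg bond order in the IAO basis, by charge the IAO charge, at B3LYP-D3(BJ)/def2-SVP. For their place along each path, the transition state is central in both paths. Within the methyl hydrogen path the calculation pairs the changing bonds: at the transition state of the methyl hydrogen path, H7-C7 and H7-O6 are about equally far along, and C8-Se5 and H7-C7 are about equally far along at the transition state of the methyl hydrogen path. Turning to the other hydrogen, at the transition state of the methylene hydrogen path, H2-C2 and H2-O6 are about equally far along.

Across several measures of the two saddle points, the two paths are about the same in the mean share of their change in bond order that the three forming and breaking bonds have made, the charge on C8, the charge on Se5, the charge on O6 and the synchronicity, all at the transition state. What remains are the atoms that differ in identity between the paths: the transferred hydrogen and the carbon that gives it up. The optimised saddle points carry 0.23 e on H7 at the transition state of the methyl hydrogen path and -0.44 e on C7. On the other branch the corresponding atoms carry 0.22 e on H2 at the transition state of the methylene hydrogen path and -0.28 e on C2.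

Beyond the saddle points lie the separated products, and the reaction energy in electronic energy between the separate, relaxed molecules of the two sides at ωB97M-V/def2-TZVP//B3LYP-D3(BJ)/def2-SVP in the gas phase on the methyl hydrogen path, 2.5 kcal/mol, and that on the methylene hydrogen path, 1.9 kcal/mol, are about the same. A final pair of barriers comes from the method behind the geometries: the barrier in electronic energy above the reactant at its lowest located minimum at B3LYP-D3(BJ)/def2-SVP in the gas phase on the methyl hydrogen path, 17.5 kcal/mol, and that on the methylene hydrogen path, 18.0 kcal/mol, are about the same.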